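`C[C:5]#[N+:6][O-:9].COC[C:8]#[CH:1]>>COC[c:8]1[c:5](C)[n:6][o:9][cH:1]1`

`C[C:5]#[N+:6][O-:9].COB(OC)[C:8]#[CH:1]>>COB(OC)[c:8]1[c:5](C)[n:6][o:9][cH:1]1`

As drawn, from left to right, either reaction is a 1,3-dipolar cycloaddition of a nitrile oxide to an alkyne.

Both reactions start from one and the same molecule, the nitrile oxide: C5 carries a methyl group and is triply bonded to N6, and N6, with a formal positive charge, is bonded to O9, which has a formal negative charge. The second molecule in each reaction is a terminal alkyne, with hydrogen on C1 and the varied group on C8. In both reactions two new bonds form, C5-C8 and O9-C1, and no bond breaks as drawn. The triple bonds C5-N6 and C8-C1 each end up as bonds of the new ring. The one group that is changed stands directly on C8, an atom that gains a bond. In the methoxymethyl member, C8 is attached to a methylene carbon bearing a methoxy group; in the dimethoxyboryl member, C8 is attached to a boron atom bearing two methoxy groups. Each product is a neutral isoxazole, a five-membered ring of O9, N6, C5, C8 and C1, with the methyl group on C5, hydrogen on C1 and the varied group on C8.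

A barrier means, for both members, the height above the separated molecules; no lower barrier is named where the two lie within 1.0 kcal/mol; both kinds of energy rest on the geometries computed at B3LYP-D3(BJ)/def2-SVP, and the harmonic frequencies are computed there too; every barrier below is computed at B3LYP-D3(BJ)/def2-SVP in the gas phase; the zero-point-corrected energy is the electronic energy plus the zero-point energy of the harmonic vibrations. The methoxymethyl member comes to a barrier of 9.0 kcal/mol in electronic energy, the dimethoxyboryl member to one of 8.3 kcal/mol; at 0.7 kcal/mol apart the two are too close to call. For the methoxymethyl member the barrier in the zero-point-corrected energy is 10.1 kcal/mol, for the dimethoxyboryl member it is 9.0 kcal/mol: the two lie 1.1 kcal/mol apart, and the dimethoxyboryl member has the lower barrier. With the change of the kind of energy the methoxymethyl member's barrier moves by +1.1 kcal/mol and the dimethoxyboryl member's by +0.7 kcal/mol; the gap, the dimethoxyboryl member's barrier less the methoxymethyl member's, goes from -0.7 kcal/mol to -1.1 kcal/mol: a move of 0.4 kcal/mol. For the 182 pairs counted in this class, which 139 reactions make up, a barrier's move has a median size of 0.6 kcal/mol, a gap's move one of 0.1 kcal/mol, and eight of ten gaps move by no more than 0.3 kcal/mol; the order that is called in electronic energy, in 99 pairs, stands in the zero-point-corrected energy in 97, is turned round in none and is too close to call in 2; the count takes in this pair too. When a further pair of the class is taken up, the gap in electronic energy stands for the gap in the zero-point-corrected energy, give or take 0.3 kcal/mol in eight cases of ten; the barriers themselves move at least twice as far: 0.6 kcal/mol in the median against 0.1 kcal/mol; these numbers leave aside how near the harmonic treatment comes to the truth. This pair's own move of the gap, 0.4 kcal/mol, lies beyond the 0.3 kcal/mol that covers eight cases of ten; and an order that cannot be called in electronic energy is called in the zero-point-corrected energy: the lower barrier is the dimethoxyboryl member's.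

How often such an estimate holds was counted on some computed cases of the class; for further cases it may hold less often.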